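The forecaster thought the central carbon of the ketene should be the most electrophilic site on the page. The reaction as drawn is `CCOC(=O)[C:4](=[O:5])[CH:1]=[C:8]=[O:9].[CH2:6]=[O:10]>>CCOC(=O)[C:4]1=[CH:1][C:8](=[O:9])[O:10][CH2:6][O:5]1`. The step drawn here, read from left to right, is a [4+2] cycloaddition of an alpha-oxoketene with a carbonyl compound to a 1,3-dioxin-4-one. Partner A is `CCOC(=O)[C:4](=[O:5])[CH:1]=[C:8]=[O:9]`, which bears C1, C4, O5, C8 and O9, and partner B is `[CH2:6]=[O:10]`, which bears C6 and O10.

Take the drawing atom by atom. In partner A a chain of four atoms runs from the ketone oxygen O5 through C4 and C1 to the ketene carbon C8, and C4 also carries the ester group. Partner B offers its two atoms, C6 and O10. Two bonds form: O5-C6 joins the ketone oxygen to the carbon of partner B, and C8-O10 joins the ketene carbon to the oxygen of partner B. C6-O10 drops to a single bond, O5-C4 drops to a single bond, C1-C8 drops to a single bond, and C4-C1 rises to a double bond. The product holds a ring of six atoms. In it the ester group stays on C4 and O9 stays a carbonyl oxygen on C8.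

The forecaster reasoned that the ketone and the ester group should pull electrons away from C8. It argued that a lone pair of O10 should therefore reach C8 ahead of everything else. O5 was thought to close onto C6 only afterwards. A clear gap between the two lengths would follow, with C8-O10 the tighter contact and O5-C6 still trailing. The forecaster guessed a length for each bond on that picture. The forecaster reasoned that ketenes of this kind should be very reactive toward carbonyl partners. It expected the ester group to lower the acceptor orbital of the ketene. The forecaster guessed a figure for the barrier from the complex of the two partners. The forecaster judged that one well-formed bond and a ketene frame only partly bent should put the transition state central on the path.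

Now the calculation. Unless something else is named, an energy here is an electronic energy at ωB97M-V/def2-TZVP on geometries from B3LYP-D3(BJ)/def2-SVP in the gas phase, and a barrier is counted from the complex of the two partners. Over the whole step it finds a reaction energy in electronic energy between the minima at the two ends of the path at ωB97M-V/def2-TZVP//B3LYP-D3(BJ)/def2-SVP in the gas phase that comes to -29.6 kcal/mol. A chemist planning this reaction looks at the climb next, and here the calculation has a barrier in electronic energy above the complex of the two partners at ωB97M-V/def2-TZVP//B3LYP-D3(BJ)/def2-SVP in the gas phase that comes to 7.5 kcal/mol. The blind forecast of 12.0 kcal/mol for the barrier in electronic energy above the complex of the two partners at ωB97M-V/def2-TZVP//B3LYP-D3(BJ)/def2-SVP in the gas phase came out 4.5 kcal/mol too high.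

Where does that energy go? A chemist asks what each partner pays to reach the geometry of the transition state. On that bill, the electronic distortion energy of partner B at B3LYP-D3(BJ)/def2-SVP in the gas phase, 1.3 kcal/mol, is smaller than that of partner A, 12.5 kcal/mol. Set against the bill stands an electronic interaction energy of -14.2 kcal/mol between the two distorted partners at the transition state at B3LYP-D3(BJ)/def2-SVP in the gas phase.

The transition state itself is a true saddle point, with a single imaginary frequency of 170i cm-1. O5-C6 makes up 30% of the stretching of the two forming bonds in the imaginary mode, and C8-O10 makes up 70% of the stretching of the two forming bonds in the imaginary mode.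

Now the two contacts a chemist draws as dashed lines. The optimised structure has O5-C6 measuring 2.18 Å at the transition state. The forecast of 2.05 Å for O5-C6 came out 0.13 Å too short, which counts as a hit. For the bond to the ketene carbon, the geometry shows C8-O10 measuring 2.11 Å. The forecast of 1.85 Å for C8-O10 came out 0.26 Å too short. In the finished ring the same two bonds show O5-C6 measuring 1.42 Å at the product end of the path and C8-O10 measuring 1.38 Å.

One more question remains, on the state of the bonds. By bond order is meant the Wiberg bond order in the IAO basis, by charge the IAO charge, at B3LYP-D3(BJ)/def2-SVP. The structure carries O5-C6 with a bond order of 0.18 at the transition state and C8-O10 with a bond order of 0.19. The bonds already present have C6-O10 with a bond order of 1.75, O5-C4 with a bond order of 1.65 and C1-C8 with a bond order of 1.45. Within partner A the calculation also has C4-C1 with a bond order of 1.22 and C8-O9 with a bond order of 2.08. On average the two forming bonds stand at 18% of their change in bond order. The blind forecast that the transition state would be central does not hold: the transition state is early.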